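`C[Si](C)(C)[N:2]=[N+:1]=[N-:8].CS[C:3]#[CH:5]`

On the azide a trimethylsilyl group sits directly on the nitrogen N2, and the chain runs on through N1, which bears the formal plus charge, to N8, which bears the formal minus charge and carries no other group. On the alkyne a methylthio group sits directly on C3, and C5 carries a hydrogen. So each partner has one group, and each group stands on an atom at the reacting end of its molecule. The reaction as drawn is `C[Si](C)(C)[N:2]=[N+:1]=[N-:8].CS[C:3]#[CH:5]>>CS[c:3]1[n:2]([Si](C)(C)C)[n:1][n:8][cH:5]1`.

Follow the atoms across the arrow. N2, the nitrogen with the silicon on it, ends up bonded to C3, the carbon with the sulfur on it. N8, the bare end of the azide, ends up bonded to C5, the carbon with the hydrogen on it. So two bonds form, N2-C3 and N8-C5, and both belong to the same step. C3-C5 is a triple bond in the alkyne and a ring bond in the product. N2-N1 and N1-N8 are drawn as double bonds in the azide and are ring bonds of the triazole.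

The product is a five-membered ring. The silyl group stays on N2 and the methylthio group stays on C3, so the two groups end up on neighbouring ring atoms, and the hydrogen stays on C5. N1 and N8 carry no group at all. Nothing leaves: every atom of both partners is still there in the product. At the saddle point the reacting atoms form a ring of five atoms: N2, N1, N8, C5 and C3. How high is the climb to that point?

Each number in a solvent rests on single points at the gas-phase geometries, in electronic energy at B3LYP-D3(BJ)/def2-SVP, and is set against the gas phase; the barrier is counted from the complex of the two partners; up to 0.5 kcal/mol counts as about the same. The calculation finds a barrier of 20.7 kcal/mol in the gas phase. In acetonitrile the conductor-like model raises the barrier by 0.9 kcal/mol and SMD raises it by 0.2 kcal/mol: the second counts as about the same as in the gas phase. In toluene the conductor-like model raises the barrier by 0.5 kcal/mol and SMD lowers it by 0.3 kcal/mol: both count as about the same as in the gas phase. Acetonitrile and toluene leave the barrier about where the other does, 0.4 kcal/mol apart, both in the conductor-like model. By charge is meant the IAO charge. The labelled atoms are the azide nitrogens N2, N1 and N8 and the alkyne carbons C3 and C5: N2-C3 and N8-C5 are the new bonds at them, and N2-N1, N1-N8 and C3-C5 are the bonds that come down in bond order. The labelled atoms bear 0.28 e less charge, whatever its sign, at the transition state than at the reactant end of the path. In every 100 steps computed alike whose labelled atoms bear over 0.10 e less charge, signs aside, at the transition state, acetonitrile in the conductor-like model lowers the barrier in 31, raises it in 33 and leaves it about the same in 36: this step belongs to the 33 with the higher barrier; in SMD acetonitrile leaves this step's barrier about the same.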